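How high is the barrier when this cobalt hydride passes its hydrogen to the alkene? Here is the step, with the start on the left and the end on the right.

`[CoH:4]<-1(<-[C-]#[O+])(<-[CH2:1]=[CH:5]1c1cccc2c1ccc(c2)CC1=NO[S@@](=O)N1)(<-[C-]#[O+])<-[C-:2]#[O+]>>[Co:4]([CH2:1][CH2:5]c1cccc2cc(CC3=NO[S@](N3)=O)ccc12)(<-[C-]#[O+])(<-[C-:2]#[O+])<-[C-]#[O+]`

The step is an insertion of an alkene into a cobalt-hydrogen bond that gives the linear alkyl. An arrow shows a ligand atom that lends electrons to the metal, and neighbouring carbons with arrows are held side-on as one unit. The ligands on Co4 at the start include three carbon monoxide ligands, and beside them sit the hydride H4 and the alkene. C1 is the terminal alkene carbon and C5 the inner one, which carries a naphthyl group with a sulfur-bearing heterocycle at its far end. In the end structure, Co4 holds the alkyl chain through C1 and keeps its carbonyls. The carbonyl carbon C2 is the one to track. At the start C2 stands opposite H4 on Co4, and at the end it stands beside H4. The origin of both energies and geometries is a neural network potential named OrbMol v2; OrbMol v2 imitates ωB97M-V/def2-TZVPD, and a small network trained at this level on like steps corrected energies and geometries alike. All three points were treated as singlets.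

The forecaster saw the structures, the type of step, the method and a remark on the start, but no number. The forecaster reasoned that the carbonyl at C2 opposed the hydride strongly and kept the Co4-H4 bond reactive. It judged hydrogen migration easy on an electron-poor carbonyl metal, with the spherical hydrogen orbital bonding toward metal and carbon at once. It placed the main cost in turning the alkene parallel to Co4-H4, a motion that gave up back-donation from the metal. It also expected the aryl group to swing past the carbonyls and delivery of hydrogen to the substituted C5 to be crowded, while the distant heterocycle mattered little. It therefore settled on a modest barrier, above that of an already aligned alkene. For the saddle point it pictured a tight arrangement of metal, hydrogen and alkene carbons, with Co4-H4 stretched only a little and C5-H4 still long. It reasoned that the step traded metal-hydride and alkene bonding for a carbon-hydrogen bond and a metal-alkyl bond, left an open site on the metal and sacrificed aryl-alkene conjugation, with an agostic or aryl contact recovering some energy, and it committed to a mildly downhill step.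

Now the calculation, starting from the atoms that move. C5-H4 forms, and Co4-H4 and Co4-C5 pass into an agostic contact. The alkene starts turned across the bond from Co4 to H4 and has not fully lined up at the saddle point. Values are gas-phase electronic energy, measured from the first minimum. The path passes through a saddle point 10.6 kcal/mol above the start. One initial conformer lies behind the barrier. The end lies 3.4 kcal/mol above the start, leaving a barrier that comes to 7.2 kcal/mol for the way back. A few notes for the margin follow. Zero-point energy is not part of the electronic energies, and a hydrogen moves in this step. One arrangement of the ligands was computed. No other reactive group of the molecule was examined. The other steps of the cycle were not computed.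

Next come the lengths, beginning with the travelling hydrogen. At the saddle point C5-H4 is 1.62 Å, after the step 1.17 Å. Co4-H4 comes to 1.49 Å in the transition structure, against 1.47 Å before the step and 1.73 Å after the step. At the transition state Co4-C5 stands at 2.13 Å; it is 2.09 Å before the step and 2.24 Å after the step. C5-C1 runs from 1.40 Å through 1.41 Å at the transition state to 1.50 Å, and Co4-C1 is 2.05 Å at the transition state and 1.97 Å after the step. Co4-C2 is 1.84 Å before the step, 1.78 Å at the saddle and 1.78 Å after the step, and the angle C1-Co4-H4 is 85° in the transition structure. The drawing omits it, but at the end H4 and C5 are still held by Co4, an agostic contact.

Last, the scorecard. The guess for the barrier, 11.0 kcal/mol, was 0.4 kcal/mol too high, and for the end minus the start the guess was -6.0 kcal/mol, 9.4 kcal/mol too low. On the geometry, the guess of 1.66 Å for C5-H4 in the transition state turned out 0.04 Å too long, and the guess of 1.53 Å for Co4-H4 in the transition structure lay 0.04 Å too long. Which carbon ends on cobalt was set by the drawing and not found by the calculation.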